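`C/[CH:7]=[C:3](\C)N.[H]/[N:6]=[CH:9]\N`

The bonds to be made are C7-C9 and C3-N6, and C3-C7 and C9-N6 drop to single bonds, in `C/[CH:7]=[C:3](\C)N.[H]/[N:6]=[CH:9]\N>>C[C@H:7]1[C@@H:9](N)[NH:6][C@:3]1(C)N`. A class here gathers steps in which the same bonds change; in this step a carbon-carbon bond forms, a carbon-nitrogen bond forms, a carbon-carbon double bond becomes a single bond and a carbon-nitrogen double bond becomes a single bond; its fellow members are steps that start from two molecules, from a public data set, recomputed here. The sorting looks at the changing bonds and at which of them share an atom, at nothing beyond in the molecules; the members hold up to 10 non-hydrogen atoms.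

What are the two molecules? One, `C/[CH:7]=[C:3](\C)N`, is an enamine, and its double bond joins C3 and C7. C3 carries a methyl group and an amino group, while C7 carries a methyl group and one hydrogen. The other, `[H]/[N:6]=[CH:9]\N`, is formamidine, and its double bond joins C9 and N6. C9 carries an amino group and one hydrogen, while N6 carries one hydrogen.

Which atoms meet? C7, the enamine carbon with the hydrogen, takes C9, the carbon of formamidine. C3, the enamine carbon with the amino group, takes N6, the nitrogen of the same double bond. Each end of each double bond thus gains a new partner. At the saddle point, the reacting atoms form a ring of four atoms.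

What is new in the product? It is an azetidine, `C[C@H:7]1[C@@H:9](N)[NH:6][C@:3]1(C)N`, a four-membered ring closed by the two new bonds. C3, C7 and C9 are now saturated ring carbons, each a stereocentre as drawn, and N6 is a ring nitrogen with its one hydrogen.

The geometries come from B3LYP-D3(BJ)/def2-SVP; the barriers, electronic energies in the gas phase, count from the separated molecules. This step's barrier is 50.9 kcal/mol at M06-2X/def2-TZVP and 50.1 kcal/mol at ωB97M-V/def2-TZVP: it moves by -0.8 kcal/mol. Over 85 steps of the class, computed alike, that change has a median of -1.0 kcal/mol; its middle eight tenths run from -2.0 kcal/mol to -0.4 kcal/mol: this step lies inside that span. For a next step of this class computed alike, add the class's median to its barrier at M06-2X/def2-TZVP and allow 1.0 kcal/mol either way for the barrier at ωB97M-V/def2-TZVP: of the steps counted, eight of ten or more bear that out. Two distances for this step: 0.8 kcal/mol between its barriers at M06-2X/def2-TZVP and at ωB97M-V/def2-TZVP as they stand, 0.2 kcal/mol once the median is added (49.9 kcal/mol): the latter is within the allowance. This step is itself among the 85 steps counted.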